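The forecaster saw the drawn structures, the bonds that change, the level and the medium. It saw no energy, no length and no bond order. The reactant is `[H]/N=C(\C)N/C=C\O` and the product is `CC1(N)NC1C=O`; with labels the step is `[H]/[N:9]=[C:5](\C)N/[CH:6]=[CH:1]\[OH:4]>>C[C:5]1([NH2:9])N[CH:6]1[CH:1]=[O:4]`.

What has to happen can be read off these drawings. C5-C6 forms. N9-H4 forms as well. O4-H4 breaks. The hydroxyl group of the reactant ends as an aldehyde, and the imine nitrogen ends as an amino group on a ring carbon.

How did the forecaster arrive at a barrier? The forecaster reasoned that the carbon-carbon bond would be made while the proton crosses from oxygen to nitrogen. It reasoned that the product would give up the conjugation of the open chain and would carry a small ring. The forecaster thought that the change from enol to carbonyl would repay only part of this. It therefore expected an endothermic step with a high barrier.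

Where would the saddle point lie? The forecaster argued that an endothermic closure should have a late transition state. It expected the proton to be past the midpoint there, and it expected the hydrogen to stand closer to N9 than to O4. The forecaster pictured a proton that would be committed to nitrogen while oxygen would begin to turn into a carbonyl oxygen.

Now the geometry of the optimised saddle point, where the reacting atoms form a ring of six atoms. The new bond to nitrogen comes out with an N9-H4 distance of 1.08 Å at the transition state. On this length, the forecast of 1.20 Å for N9-H4 was 0.12 Å too long, which counts as a hit.

The bond to oxygen comes next. At the start the calculation has an O4-H4 distance of 1.01 Å at the reactant end of the path, and at the top of the path the structure shows an O4-H4 distance of 1.57 Å at the transition state. The forecast of 1.30 Å for O4-H4 was 0.27 Å too short.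

The carbon-carbon contact is the third distance to ask about. The saddle point has a C5-C6 distance of 2.09 Å, and the closed ring has a C5-C6 distance of 1.56 Å at the product end of the path.

How high is the climb? A word on conventions: barriers are counted from the minimum at the reactant end of the path; unless something else is named they are given in electronic energy, in the gas phase, at ωB97M-V/def2-TZVP//B3LYP-D3(BJ)/def2-SVP. The computed path has a barrier of 31.3 kcal/mol in electronic energy above the minimum at the reactant end of the path at ωB97M-V/def2-TZVP//B3LYP-D3(BJ)/def2-SVP in the gas phase. For the height of the step, the blind forecast of 40.0 kcal/mol for the barrier in electronic energy above the minimum at the reactant end of the path at ωB97M-V/def2-TZVP//B3LYP-D3(BJ)/def2-SVP in the gas phase was 8.7 kcal/mol too high.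

How far have the bonds come at the top? Here the bond orders are of Wiberg's kind, in the IAO basis and the charges are IAO charges, at B3LYP-D3(BJ)/def2-SVP. By this count N9-H4 has covered 74% of the way to its product bond order at the transition state, and O4-H4 has covered 76% of the way to its product bond order. For the ring-closing bond, C5-C6 has covered 33% of the way to its product bond order. Over all of them, the three forming and breaking bonds have made 61% of their change in bond order on average. As to the place of the saddle point on the path, the blind forecast that the transition state would be late holds: the transition state is late.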